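Which groups sit on the reacting atoms? You read them off the drawing: `N[c:4]1[c:2](N)[c:9](O)[nH][cH:3]1>>N[C:4]1=[C:2](N)[C:9]2(O)N[CH:3]12`. The steps of one class all share one pattern of changing bonds between the same elements; in this step a carbon-carbon bond forms, an aromatic carbon-carbon bond becomes a double bond, two aromatic carbon-carbon bonds become single bonds and two aromatic carbon-nitrogen bonds become single bonds; the members are steps that start from one molecule, taken from two public data sets and computed anew. In the steps of one class the same bonds change and the same ones share an atom; the members have at most 9 non-hydrogen atoms.

What do you have on the left? You have a five-membered aromatic ring with one nitrogen, and that nitrogen carries a hydrogen. Going round from the nitrogen, you meet C9 with a hydroxyl group, C2 and C4 with an amino group each, and C3 with a hydrogen. Which bonds change? C9-C3 forms across the ring, between the two carbons that flank the nitrogen. C9-C2 drops to a single bond, C4-C3 drops to a single bond, and C2-C4 rises to a double bond. What is new on the right? You now have a three-membered ring of C9, the nitrogen and C3, and a four-membered ring of C9, C2, C4 and C3, and the two rings share the C9-C3 bond. C9 now bears the hydroxyl group, the nitrogen, C2 and C3, while C3 bears a hydrogen, the nitrogen, C4 and C9.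

In this class one molecule passes through the saddle point; level, geometries and harmonic frequencies: B3LYP-D3(BJ)/def2-SVP, gas phase; both barriers count from the minimum at the reactant end of the path. To the electronic barrier is added the change in zero-point energy, the energy that a molecule's vibrations keep even at absolute zero. This step's barrier goes from 83.3 kcal/mol in electronic energy to 81.6 kcal/mol with zero-point energy: by -1.7 kcal/mol. 58 of this class's steps give a median correction of -2.4 kcal/mol; their middle four fifths span -2.9 kcal/mol to -1.6 kcal/mol; the step told here lies inside that range. On a further step of the class take 2.4 kcal/mol off the electronic barrier and keep a margin of 0.8 kcal/mol: that held in at least four of five counted steps. Here: 83.3 kcal/mol less 2.4 kcal/mol leaves 80.9 kcal/mol, against 81.6 kcal/mol computed: 0.7 kcal/mol apart, inside the margin.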